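`Fc1ccc([C:5]#[N+:6][N-:1][C:3](c2ccccc2)=[O:9])cc1`

As drawn, a para-fluorophenyl group sits on C5 and a phenyl group on C3, and neither of these two carbons bears a hydrogen: `Fc1ccc([C:5]#[N+:6][N-:1][C:3](c2ccccc2)=[O:9])cc1>>Fc1ccc(-[c:5]2[o:9][c:3](-c3ccccc3)[n:1][n:6]2)cc1`. As drawn, from left to right, this step is a ring closure of an N-acyl nitrile imine to a 1,3,4-oxadiazole. The reactant is a single open-chain molecule apart from its two six-membered aryl rings, and the five labelled atoms form one unbranched chain in the order C5, N6, N1, C3, O9. C5 has two neighbours, a carbon of the fluorinated ring and N6, and C5-N6 is drawn as a triple bond. N6 carries a formal positive charge and N1, next to it, a formal negative charge, so the molecule is neutral overall, with its two charges on adjacent nitrogens. N1 is joined by a single bond to C3, the carbonyl carbon of a benzoyl group, and C3 holds O9 by a double bond. O9 is terminal, with C3 as its sole neighbour. The fluorine stands para to C5 on its ring, and the phenyl ring on C3 carries no substituent. Neither aryl ring takes part in the bond changes as drawn.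

The two ends of the chain are joined when C5-O9 forms. No bond breaks, and no atom is gained or lost, so reactant and product are isomers. The remaining changes are read from a Kekulé drawing of the product. C3-O9 drops to a single bond. N1-C3 rises to a double bond. C5-N6, a triple bond in the reactant, is a double bond in that drawing. The new ring has five members, with O9 bridging C3 and C5 and the two nitrogens adjacent, and the formal charges are gone. Counted from the reactant at its lowest located minimum; in this class one molecule passes through the saddle point; all at B3LYP-D3(BJ)/def2-SVP, geometries and harmonic frequencies too, as an ideal gas at 298.15 K and 1 atm. Added here are the changes in zero-point energy and thermal enthalpy and the entropy term, which is minus the temperature times the change in entropy. This reaction's barrier: 6.4 kcal/mol in electronic energy, 6.8 kcal/mol in free energy; the correction is +0.4 kcal/mol. One molecule keeps its translation and nearly all its rotation: the entropy term alone comes to +1.4 kcal/mol. Over 97 counted reactions of the class: a median of +0.8 kcal/mol, +0.4 kcal/mol to +1.4 kcal/mol for four in five; here it lies at the lower end of that range. Adding 0.8 kcal/mol to the electronic barrier of each of these reactions gave the one in free energy to within 0.6 kcal/mol in at least four cases in five: the margin to keep. Here: 7.2 kcal/mol by the sum, 6.8 kcal/mol by the calculation: 0.4 kcal/mol apart, inside the margin.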